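`CC[C:8](C)=[N+:4]=[N-:2].CCO[C:9]#[CH:5]`

Notes to self, starting from the atoms that react and what sits on them, straight off the drawing: C8 carries a methyl group and an ethyl group, C9 carries an ethoxy group, C5 carries one hydrogen, and N4 and N2 carry no substituents at all. The step as drawn: `CC[C:8](C)=[N+:4]=[N-:2].CCO[C:9]#[CH:5]>>CCO[C:9]1=[CH:5][C@@:8](C)(CC)[N:4]=[N:2]1`. As drawn, from left to right, this step is a 1,3-dipolar cycloaddition of a diazo compound to an alkyne.

The left-hand molecule is the diazo compound. Its chain runs C8, N4, N2, with a double bond at each link, a formal plus charge on N4 and a formal minus charge on N2. C8 has no hydrogen on it. The right-hand molecule is the alkyne. C5 and C9 share the triple bond, C5 is the terminal carbon, and the oxygen of the ethoxy group is attached directly to C9.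

Two bonds form, and the labels say which ends pair up. C8-C5 forms between the carbon with the two alkyl groups and the alkyne carbon with the hydrogen. N2-C9 forms between the terminal nitrogen and the alkyne carbon with the ethoxy group. In the same step, C8-N4 drops to a single bond and C5-C9 drops to a double bond.

The product has a new ring of five atoms, and the formal charges of the diazo unit are gone. C8 now bears four different groups (methyl, ethyl, C5 and N4) and is drawn as one stereocentre. The ethoxy group on C9 and the hydrogen on C5 now sit on a ring double bond.

In this class two molecules meet at the saddle point; level, geometries and harmonic frequencies: B3LYP-D3(BJ)/def2-SVP, gas phase; both barriers count from the separated molecules. Vibrations keep half a quantum each even at absolute zero: the zero-point energy; its change on the way to the saddle point goes into the barrier. A correction of +0.9 kcal/mol leads from 8.4 kcal/mol in electronic energy to 9.3 kcal/mol with zero-point energy. In the 227 reactions counted for this class the median correction is +0.8 kcal/mol, four in five from +0.5 kcal/mol to +1.2 kcal/mol. For a further reaction of the class: its electronic barrier plus 0.8 kcal/mol, margin 0.4 kcal/mol: enough in at least four of five counted reactions. This reaction's own sum, 9.2 kcal/mol, misses the computed 9.3 kcal/mol by 0.1 kcal/mol: inside the margin.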